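The bonds to make and break carry their heavy-atom labels in the drawing `COC(=O)C[CH:1](CC(=O)OC)[S:4][S@@:5](C)=[O:8]>>COC(=O)C[C:1](CC(=O)OC)=[S:4].C[S:5][OH:8]`: H1-O8 forms, while H1-C1 and S4-S5 break. The step drawn here, read from left to right, is a syn elimination of a thiosulfinate over five centres, giving a thiocarbonyl compound and a sulfenic acid. The reactant `COC(=O)C[CH:1](CC(=O)OC)[S:4][S@@:5](C)=[O:8]` is built around C1, which carries H1, S4 and two arms of one kind, each a methylene group bearing a methyl ester group. S4 has two neighbours, C1 and S5. S5 carries S4, a methyl group and O8, is drawn with a double bond to O8, and is a stereocentre as drawn. The atom that gives up H1 and the atom that takes it up stand at opposite ends of the S4-S5 unit, C1 on S4 and O8 on S5. C1-S4 rises to a double bond, and S5-O8 drops to a single bond. At the saddle point, C1, S4, S5, O8 and H1 form a ring of five atoms. The thiocarbonyl compound `COC(=O)C[C:1](=[S:4])CC(=O)OC` has S4 as a terminal atom on C1, and C1 has three neighbours there, S4 and the two methylene carbons. The sulfenic acid `C[S:5][OH:8]` has S5 with two neighbours, the methyl group and O8, and O8 bears the former H1. All three species are drawn without formal charge. The level is B3LYP-D3(BJ)/def2-SVP throughout, and the kind of energy is electronic; the zero of every barrier is the reactant at its lowest located minimum; a solvent model enters by single points alone, on the geometries optimised in the gas phase. The barrier of this step is 16.5 kcal/mol in a conductor-like polarizable continuum model of acetonitrile, 16.6 kcal/mol in the SMD (solvation model based on density) continuum model of acetonitrile; the shift with the change of model is +0.1 kcal/mol. Taking the 89 counted steps of the class together, a median shift of -0.5 kcal/mol is found, and a span of -0.7 kcal/mol to -0.3 kcal/mol for eight of ten; this step belongs to those counted and lies above that span. For a further step that belongs to this class, to get the barrier in the SMD model of acetonitrile, take 0.5 kcal/mol off the one in the conductor-like model of acetonitrile, plus or minus 0.2 kcal/mol (so far does the span reach from its median); the margin is on the shift alone, not on how true either model is. On the present step 16.5 kcal/mol less 0.5 kcal/mol comes out at 16.0 kcal/mol; the barrier computed in the SMD model of acetonitrile is 16.6 kcal/mol, a distance of 0.6 kcal/mol, outside the margin; with nothing taken off the gap would be 0.1 kcal/mol: on this step the rule does worse than leaving the barrier as it is. A basis as small as def2-SVP describes oxidised sulfur poorly. On the same geometries the more reliable ωB97M-V/def2-TZVP puts this step's gas-phase barrier 10.1 kcal/mol higher than B3LYP-D3(BJ)/def2-SVP does.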